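I start with the step as drawn: `CC[C:9]#[N+:3][N-:8]C.C/[CH:4]=[CH:5]/CO>>CC[C:9]1=[N:3][N:8](C)[C@@H:4](C)[C@@H:5]1CO`. Two bonds have to form, C9-C5 and N8-C4. C5-C4 drops to a single bond. C9-N3 is drawn triple on the left and double on the right. Nothing in the drawing comes apart. C9 carries the ethyl group and N8 a methyl group. C4 carries a methyl group and C5 the hydroxymethyl group. The product ring holds five atoms: C9, N3, N8, C4 and C5.

As drawn, from left to right, this step is a 1,3-dipolar cycloaddition of a nitrile imine to an alkene.

Now my questions. How high is the climb to the saddle point? Which number do I mean when I say "the barrier"? How far apart do the different kinds of energy place it?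

I fix my convention now: unless the sentence names something else, read every energy as electronic energy at ωB97M-V/def2-TZVP on geometries from B3LYP-D3(BJ)/def2-SVP in the gas phase and every barrier as measured from the separated molecules. I begin on the bottom rung of the ladder, and the saddle point has a barrier of 5.2 kcal/mol at ωB97M-V/def2-TZVP//B3LYP-D3(BJ)/def2-SVP in the gas phase, in electronic energy, above the separated molecules. On the next rung I write down a barrier of 6.1 kcal/mol at ωB97M-V/def2-TZVP//B3LYP-D3(BJ)/def2-SVP in the gas phase, in electronic energy with zero-point energy, above the separated molecules. I step up again and find a barrier of 5.7 kcal/mol at ωB97M-V/def2-TZVP//B3LYP-D3(BJ)/def2-SVP in the gas phase, in enthalpy, above the separated molecules. The next rung holds a barrier of 18.3 kcal/mol at ωB97M-V/def2-TZVP//B3LYP-D3(BJ)/def2-SVP in the gas phase, in free energy (harmonic, 1 atm), above the separated molecules. I note the shift beside it: at B3LYP-D3(BJ)/def2-SVP in the gas phase, free energy (harmonic, 1 atm) in place of electronic energy raises the barrier, counted from the separated molecules, by 13.1 kcal/mol.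

Now I change how the soft vibrations are handled. The treatment of low modes after Grimme gives each vibration an entropy between that of a harmonic oscillator and that of a free rotor, nearer the rotor the softer the vibration, while zero-point energy and enthalpy stay harmonic. With it, I get a barrier of 19.1 kcal/mol at ωB97M-V/def2-TZVP//B3LYP-D3(BJ)/def2-SVP in the gas phase, in free energy (low modes after Grimme, 1 atm), above the separated molecules.

One choice remains, the standard state. I take the harmonic treatment again and arrive at a barrier of 16.4 kcal/mol at ωB97M-V/def2-TZVP//B3LYP-D3(BJ)/def2-SVP in the gas phase, in free energy (harmonic, 1 M), above the separated molecules. With Grimme's treatment, I arrive at a barrier of 17.2 kcal/mol at ωB97M-V/def2-TZVP//B3LYP-D3(BJ)/def2-SVP in the gas phase, in free energy (low modes after Grimme, 1 M), above the separated molecules.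

Where does the step lead? The step has a -61.0 kcal/mol reaction energy at B3LYP-D3(BJ)/def2-SVP in the gas phase, in electronic energy, between the minima at the two ends of the path. It also has a -66.8 kcal/mol reaction energy at ωB97M-V/def2-TZVP//B3LYP-D3(BJ)/def2-SVP in the gas phase, in electronic energy, between the minima at the two ends of the path.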